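Which bonds change in `C/[N:2]=[C:1](\C)[O:6][C:7](=O)c1cccc(Cl)c1>>C[N:2]([C:1](C)=[O:6])[C:7](=O)c1cccc(Cl)c1`, and how high is the barrier of this step?

Two bonds are made or broken outright: N2-C7 has to be made and O6-C7 has to be broken. The step drawn here, read from left to right, is a Mumm rearrangement.

Take the molecule on the left. N2 carries a methyl group and is joined to C1 by a double bond. C1 carries a second methyl group and a single bond to O6. O6 has a single bond on each side, to C1 and to C7, and it bridges these two carbons. C7 is a carbonyl carbon: it bears a doubly bonded oxygen of its own, O6 and a benzene ring. That ring has a chlorine atom meta to the ring carbon joined to C7. N2, C1, O6 and C7 form an unbranched chain of four atoms, so N2 and C7 are its two ends.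

Now the changes. C7, with its carbonyl oxygen and its chlorinated benzene ring, passes from O6 to N2: N2-C7 forms and O6-C7 breaks. In the same step, C1-O6 rises to a double bond and C1-N2 drops to a single bond.

The molecule on the right is an imide, an isomer of the one on the left. N2 now bears three single bonds, to its methyl group, to C1 and to C7, and O6 is now the carbonyl oxygen on C1. The benzene ring with its chlorine, the carbonyl oxygen on C7 and both methyl groups stay as drawn.

Both barriers are electronic energies in the gas phase, counted from the reactant at its lowest located minimum, on geometries from B3LYP-D3(BJ)/def2-SVP. From M06-2X/def2-TZVP to ωB97M-V/def2-TZVP this step's barrier goes from 24.4 kcal/mol to 21.6 kcal/mol: by -2.8 kcal/mol. The 52 steps of its class computed alike show -2.5 kcal/mol in the median for that change, eight of ten between -2.9 kcal/mol and -2.1 kcal/mol: this step lies inside that span. For a next step of this class computed alike: add the class's median to the barrier at M06-2X/def2-TZVP and allow for 0.4 kcal/mol: in eight of ten or more of these steps the sum lay that near the barrier at ωB97M-V/def2-TZVP. This step's own sum, 21.9 kcal/mol, misses its barrier at ωB97M-V/def2-TZVP by 0.3 kcal/mol: within the allowance; without the median added the miss is 2.8 kcal/mol; this step is one of the 52 steps counted.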